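What the forecaster could see: the two reactants, the product, the bonds that change, the level and the medium. What it could not see: any number from the calculation. The step as drawn is `C(CCCCOc1ccc(cc1)C(F)(F)F)N1CCN(C1=O)[c:8]1ncn[cH:9][cH:3]1.[CH3:5]>>C1N(C(N(C1)[C:8]1[C@@H:3]([CH3:5])[CH:9]N=CN=1)=O)CCCCCOc1ccc(C(F)(F)F)cc1`.

The drawing shows an addition of a small carbon radical to a ring carbon of a six-membered aromatic ring.

Reading the drawing: the six-membered ring holds two nitrogens and four carbons. C3 stands between C8 and C9, and C8 carries a nitrogen of the five-membered cyclic urea. The other urea nitrogen bears a chain of five methylene groups, which runs through an oxygen to a benzene ring with a trifluoromethyl group. C3-C5 forms, and C3 then carries the methyl group and its own hydrogen. C3-C9 and C8-C3 drop to single bonds in the drawn product, and the unpaired electron is drawn on C9.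

The forecaster reasoned that C3 was the least electron-poor carbon of the ring. It reasoned that the methyl radical would get little polar help there. The attack should resemble addition to benzene, with a small lowering from the ring as a whole. The forecaster judged that the urea nitrogen would stabilise spin at C8 only somewhat. The forecaster reasoned that the new bond would only partly repay what the ring gives up. The forecaster expected C3-C5 at the saddle to be much longer than a normal single bond, like the forming bond in other methyl additions to aromatic rings. The forecaster guessed one figure for the barrier, and it guessed one figure for that length.

Now the energies. For these notes, counting starts at the separate molecules, with gas-phase electronic energy. Energies and structures stem from OrbMol v2 (a neural network potential).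

How high is the step? The calculation shows a barrier that comes to 7.1 kcal/mol. The blind guess of 8.5 kcal/mol for the barrier was 1.4 kcal/mol too high. Across the whole step stands a reaction energy of -19.0 kcal/mol between the separated, relaxed molecules of both sides. At this level the step is downhill, so the guess that the new bond would only partly repay what the ring gives up did not hold. The barrier is that of a single initial conformer.

Next, the geometry, ring bonds to begin with. The aromatic ring of the substrate has C3-C9 at 1.38 Å at the path's start and C8-C3 measuring 1.40 Å at the path's reactant end. The same two bonds then appear with a C3-C9 separation of 1.40 Å in the transition state and C8-C3 measuring 1.42 Å at the transition state. The single bonds drawn on the right come with a C3-C9 length of 1.50 Å in the path's last minimum and C8-C3 measuring 1.50 Å at the path's product end.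

That leaves the new bond, the one the forecaster put a figure on. The computed structures have C3-C5 of length 1.54 Å at the end of the path and C3-C5 measuring 2.20 Å in the transition structure. The forecast of 2.28 Å for C3-C5 proved 0.08 Å too long. The potential aims to copy ωB97M-V in def2-TZVPD. The energy of the separated reactants was raised by four tenths of a kcal/mol, to agree with DFT on like steps.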